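Every bond survives this step, and the start and the end carry the same drawing; what alters is the arrangement in space. Both energies and geometries stem from OrbMol v2, which is a neural network potential. The first molecule, case A, is `c1c(ccc(c1)C(C)C)OC[C:6](=[O:2])[NH:5][c:4]1c([nH]c([nH]c1)=O)=[O:3]`, and the second, case B, is `[O:7]=[C:10]([NH:13][c:12]1c(C)ccc(-c2n[nH]c(c(Nc3nn4CCN(Cc4c3)C)c2)=O)c1F)[c:11]1sc2ccccc2[cH:8]1`. In each the step is a turn around the bond from carbon to nitrogen of an N-aryl amide. At the moving part, both drawings show an amide nitrogen bearing a hydrogen and an aromatic ring carbon, with a carbonyl carbon across the axis. The labels run in parallel: O2 and O7 are the carbonyl oxygens, while H5 and H13 are the hydrogens on N5 and N13. The surroundings part ways on both sides of the amide. In case A, C4 belongs to a uracil ring and has O3 on a neighbouring ring carbon, while C6 carries a methylene linked through oxygen to a para-isopropylphenyl ring. In case B, C12 stands between a methyl-bearing carbon and a fluorine-bearing carbon of a benzene ring, while C10 carries C11 of a benzothiophene, a ring carbon bonded to sulfur. That benzene ring also holds a pyridazinone, which is joined through an amino link to a fused pyrazole bicycle with a methylated ring nitrogen. The molecules differ in more than the groups next to the axis. The labels allow each path to be followed atom by atom, beginning with case A. C4 and H5 of case A trade places: C4 is on the side of O2 in the first minimum, H5 in the second minimum. C6-N5 of case A reads 1.46 Å at the saddle point, against 1.36 Å in the first minimum and 1.38 Å in the second minimum. In the first minimum the contact H5···O3 of case A is 2.2 Å, at the transition state 3.8 Å, in the second minimum 3.4 Å. The group joined through N5-C4 of case A turns as well. Barriers count from the first minimum, in gas-phase electronic energy. The path crosses a saddle point 18.5 kcal/mol above the start for case A. One starting conformer of each molecule was followed. The end of case A lies 7.1 kcal/mol above the start. Case B runs through the same sequence with labels of its own. C12 and H13 of case B trade places: C12 is on the side of O7 in the first minimum, H13 in the second minimum. In the first minimum the torsion angle O7-C10-N13-H13 of case B is about -160°, at the saddle point 59°, in the second minimum about 0°. The torsion angle O7-C10-N13-C12 of case B moves from about -5° through -68° at the transition state to about -155°. At the transition state both groups on N13 of case B lean toward O7, one on each face of the carbonyl plane. C10-N13 of case B reads 1.45 Å at the saddle, against 1.38 Å in the first minimum and 1.38 Å in the second minimum. The angle sum at N13 of case B reads about 335° at the transition state, against 354° in the first minimum and 356° in the second minimum. C12-N13 of case B turns as well on the way. C10-C11 of case B goes from 1.49 Å in the first minimum to 1.47 Å in the transition state and to 1.49 Å in the second minimum. The departure from flat about C10-C11 of case B moves from about 20° through about 0° in the transition structure to about 20°. This second path crosses a 13.4 kcal/mol barrier for case B. A single way over the top was located for each molecule, and others may exist. Counted from the start, the final form of case B is 2.6 kcal/mol higher. From case B to case A the barrier goes up by 5.1 kcal/mol. The second path also carries a return barrier of case B of 10.8 kcal/mol. OrbMol v2 aims to copy ωB97M-V/def2-TZVPD.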